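Here is a step between two small molecules, drawn with labels on the reacting atoms: `[H]/[N:7]=[CH:6]/CC.C=[C:2](C)[CH2:9][OH:1]>>[O:1]=[CH2:9].C=[C:2](C)[CH:6](CC)[NH2:7]`. What is called its class here: steps of two public data sets, computed anew, whose bonds form, break and change in order between the same elements and in the same pattern as this one's.

The molecule on the left is an imine. N7 bears one hydrogen and is double-bonded to C6, and C6 bears one hydrogen and an ethyl group. The molecule on the right is an allylic alcohol. Its C2 bears a methyl group and, by a double bond, a terminal methylene group; the remaining bond from C2 goes to C9. C9 bears two hydrogens and O1, and O1 bears H1. Neither molecule carries a formal charge.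

Two bonds form in this step: C2-C6 is a new carbon-carbon bond, and H1-N7 is a new bond from the alcohol's hydrogen to the imine nitrogen. Two bonds break: C9-C2, which joins the alcohol carbon to the alkene carbon, and O1-H1. C6-N7 drops to a single bond, and C9-O1 rises to a double bond. At the saddle point the reacting atoms form a ring of six atoms: C2, C6, N7, H1, O1 and C9. The double bond from C2 to its methylene group stands on both sides of the drawn reaction, and the methyl group stays on C2. What comes out is formaldehyde, made of C9 and O1, and a primary amine in which C6 bears C2 beside its ethyl group and hydrogen, and N7 bears two hydrogens.

Electronic energies in the gas phase, barriers from the separated molecules; both levels on geometries from B3LYP-D3(BJ)/def2-SVP. This step's barrier reads 51.7 kcal/mol at B3LYP/def2-SVP and 42.9 kcal/mol at B3LYP-D3(BJ)/def2-SVP, a move by -8.8 kcal/mol. The class's own record, 130 steps computed alike: a median move of -6.7 kcal/mol, eight of ten from -8.1 kcal/mol to -5.5 kcal/mol: this step lies under the lower end of that span. A next step of this class computed alike: its barrier at B3LYP/def2-SVP plus the class's median, give or take 1.4 kcal/mol, is what to expect at B3LYP-D3(BJ)/def2-SVP: it held in eight of ten or more of these steps. This step's own sum, 45.0 kcal/mol, misses its barrier at B3LYP-D3(BJ)/def2-SVP by 2.1 kcal/mol: more than the allowance; without the median added the miss is 8.8 kcal/mol; this step is itself among the 130 steps counted.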